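How high is the barrier of the step `CC(C)[O-:7].CC(C)[S@+:6](C)[CH3:8]>>CC(C)[O:7][CH3:8].CC(C)[S:6]C`, and what changes when that barrier is quoted as a different kind of energy or at a different level?

The structures as drawn answer the first part of the reading. The oxygen O7 of `CC(C)[O-:7]` carries a negative charge and is bonded to a carbon that bears two methyl groups. The sulfur S6 of `CC(C)[S+:6](C)[CH3:8]` carries a positive charge and three groups: the methyl carbon C8, a second methyl group and an isopropyl group. Besides the sulfur, C8 bears three hydrogens. In this step O7-C8 forms and C8-S6 breaks.

As drawn, from left to right, this step is a bimolecular nucleophilic substitution at an onium salt by an anion.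

The forecaster reasoned that C8 would offer no obstacle to attack by O7 from the side opposite S6. It reasoned that a neutral sulfide would be an excellent leaving group. The forecaster thought that the strongly basic oxygen would tolerate attack at a methyl carbon. The forecaster assumed that the polar continuum would dampen the attraction between the ions and that the saddle point should still lie above the separated molecules.

For the energy of the whole step, the forecaster reasoned that a strong carbon-oxygen bond would replace a weak carbon-sulfur bond. It also reasoned that neutral products would replace a localized negative charge. It expected the step to release energy even with the ions solvated more strongly than the neutral molecules.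

The height of the saddle point comes next. What follows is electronic energy at ωB97M-V/def2-TZVP on geometries from B3LYP-D3(BJ)/ma-def2-SVP (with p functions on hydrogen) in a conductor-like polarizable continuum model of acetonitrile, with each barrier counted from the separated molecules, wherever nothing else is named; the geometries were optimised in that medium too. For the saddle point of this step the calculation gives a barrier of 9.1 kcal/mol at ωB97M-V/def2-TZVP//B3LYP-D3(BJ)/ma-def2-SVP (with p functions on hydrogen) in a conductor-like polarizable continuum model of acetonitrile, in electronic energy, above the separated molecules. The blind forecast of 9.0 kcal/mol for the barrier in electronic energy above the separated molecules at ωB97M-V/def2-TZVP//B3LYP-D3(BJ)/ma-def2-SVP (with p functions on hydrogen) in a conductor-like polarizable continuum model of acetonitrile lies 0.1 kcal/mol under the calculated value and counts as a hit.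

The same saddle point can now be quoted in other kinds of energy. With zero-point energy included, the step has a barrier of 9.3 kcal/mol at ωB97M-V/def2-TZVP//B3LYP-D3(BJ)/ma-def2-SVP (with p functions on hydrogen) in a conductor-like polarizable continuum model of acetonitrile, in electronic energy with zero-point energy, above the separated molecules. The barrier, counted from the separated molecules, moves by 0.2 kcal/mol when electronic energy with zero-point energy takes the place of electronic energy at B3LYP-D3(BJ)/ma-def2-SVP (with p functions on hydrogen) in a conductor-like polarizable continuum model of acetonitrile: the two values count as about the same.

The enthalpy of activation is the difference in enthalpy between the saddle point and the separated molecules, so it contains the thermal energy of the molecules as well as their zero-point energy. The enthalpy figure for this step is a barrier of 9.6 kcal/mol at ωB97M-V/def2-TZVP//B3LYP-D3(BJ)/ma-def2-SVP (with p functions on hydrogen) in a conductor-like polarizable continuum model of acetonitrile, in enthalpy, above the separated molecules. The barrier, counted from the separated molecules, moves by 0.5 kcal/mol when enthalpy takes the place of electronic energy at B3LYP-D3(BJ)/ma-def2-SVP (with p functions on hydrogen) in a conductor-like polarizable continuum model of acetonitrile: the two values count as about the same.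

Free energy is the next kind, and the harmonic treatment yields a barrier of 19.3 kcal/mol at ωB97M-V/def2-TZVP//B3LYP-D3(BJ)/ma-def2-SVP (with p functions on hydrogen) in a conductor-like polarizable continuum model of acetonitrile, in free energy (harmonic, 1 atm), above the separated molecules. The barrier, counted from the separated molecules, rises by 10.2 kcal/mol when free energy (harmonic, 1 atm) takes the place of electronic energy at B3LYP-D3(BJ)/ma-def2-SVP (with p functions on hydrogen) in a conductor-like polarizable continuum model of acetonitrile. The low modes after Grimme give a barrier of 20.9 kcal/mol at ωB97M-V/def2-TZVP//B3LYP-D3(BJ)/ma-def2-SVP (with p functions on hydrogen) in a conductor-like polarizable continuum model of acetonitrile, in free energy (low modes after Grimme, 1 atm), above the separated molecules. The barrier, counted from the separated molecules, rises by 11.8 kcal/mol when free energy (low modes after Grimme, 1 atm) takes the place of electronic energy at B3LYP-D3(BJ)/ma-def2-SVP (with p functions on hydrogen) in a conductor-like polarizable continuum model of acetonitrile. A change of standard state leads to a barrier of 17.4 kcal/mol at ωB97M-V/def2-TZVP//B3LYP-D3(BJ)/ma-def2-SVP (with p functions on hydrogen) in a conductor-like polarizable continuum model of acetonitrile, in free energy (harmonic, 1 M), above the separated molecules and to a barrier of 19.0 kcal/mol at ωB97M-V/def2-TZVP//B3LYP-D3(BJ)/ma-def2-SVP (with p functions on hydrogen) in a conductor-like polarizable continuum model of acetonitrile, in free energy (low modes after Grimme, 1 M), above the separated molecules.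

The geometries stay the same when the level of theory is varied. One set of structures, the saddle point and the minima on both sides as optimised at B3LYP-D3(BJ)/ma-def2-SVP (with p functions on hydrogen), gives a barrier in electronic energy above the separated molecules in a conductor-like polarizable continuum model of acetonitrile of 6.9 kcal/mol at B3LYP-D3(BJ)/ma-def2-SVP (with p functions on hydrogen), 5.5 kcal/mol at B3LYP-D3(BJ)/def2-TZVP, 9.6 kcal/mol at ωB97X-D/def2-TZVP and 9.1 kcal/mol at ωB97M-V/def2-TZVP.

The step leads on to the two neutral products. The path ends with a reaction energy of -33.4 kcal/mol at ωB97M-V/def2-TZVP//B3LYP-D3(BJ)/ma-def2-SVP (with p functions on hydrogen) in a conductor-like polarizable continuum model of acetonitrile, in electronic energy, between the minima at the two ends of the path. The geometry's own level has a reaction energy of -34.0 kcal/mol at B3LYP-D3(BJ)/ma-def2-SVP (with p functions on hydrogen) in a conductor-like polarizable continuum model of acetonitrile, in electronic energy, between the minima at the two ends of the path. The two sides stand at a reaction energy of -43.8 kcal/mol at ωB97M-V/def2-TZVP//B3LYP-D3(BJ)/ma-def2-SVP (with p functions on hydrogen) in a conductor-like polarizable continuum model of acetonitrile, in electronic energy, between the separate, relaxed molecules of the two sides. On the energy of the whole step, the blind forecast of -40.0 kcal/mol for the reaction energy in electronic energy between the separate, relaxed molecules of the two sides at ωB97M-V/def2-TZVP//B3LYP-D3(BJ)/ma-def2-SVP (with p functions on hydrogen) in a conductor-like polarizable continuum model of acetonitrile lies 3.8 kcal/mol over the calculated value.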